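What changes in this step, and how far does its barrier depend on the calculation behind it?

Start from the drawing, `C[C:3]1(C)[C:9](=O)[O:2][C@@H:7]1C1OCCO1>>C[C:3](C)=[CH:7]C1OCCO1.O=[C:9]=[O:2]`, and look at what sits on each atom of the small ring. The step drawn here, read from left to right, is a loss of carbon dioxide from a beta-lactone ([2+2] cycloreversion to an alkene).

C3 carries two methyl groups and no hydrogen, and its ring neighbours are C9 and C7. C9 is the carbonyl carbon: it holds a doubly bonded oxygen outside the ring, and its two other bonds run to C3 and to the ring oxygen O2. O2 links C9 to C7. C7 carries one hydrogen and is drawn with a defined configuration. It also bears a five-membered ring of two oxygens and three carbons, attached through the carbon that stands between those two oxygens. Counted round, the reactant holds a ring of four atoms: C3, C9, O2 and C7.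

All four bonds of that ring take part in the step. C3-C9 breaks, which parts the carbonyl carbon from the carbon with the two methyl groups. C7-O2 breaks, which parts the ring oxygen from the carbon with the hydrogen. C3-C7 rises to a double bond, and O2-C9 rises to a double bond. The five-membered ring has no bond on the list of changes.

The new alkene, `C[C:3](C)=[CH:7]C1OCCO1`, has the two methyl groups on C3 and the hydrogen and the five-membered ring on C7. The other product, `O=[C:9]=[O:2]`, is a free molecule in which C9 bears two doubly bonded oxygens, one of them O2.

Barriers from the reactant at its lowest located minimum, in electronic energy, in the gas phase, on geometries optimised at B3LYP-D3(BJ)/def2-SVP.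

This step's barrier reads 44.7 kcal/mol at M06-2X/def2-TZVP and 44.0 kcal/mol at ωB97M-V/def2-TZVP, a move by -0.7 kcal/mol.

Its class, 167 steps computed alike, has a median of -0.6 kcal/mol for that change, with eight of ten from -1.2 kcal/mol to 0.0 kcal/mol: this step lies inside that span.

For a next step of this class computed alike: add the class's median to the barrier at M06-2X/def2-TZVP and allow for 0.6 kcal/mol: in eight of ten or more of these steps the sum lay that near the barrier at ωB97M-V/def2-TZVP.

On this step itself 44.7 kcal/mol with the median added gives 44.1 kcal/mol, 0.1 kcal/mol from the 44.0 kcal/mol at ωB97M-V/def2-TZVP: within that allowance; without the median added the miss is 0.7 kcal/mol; this step is itself among the 167 steps counted.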